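`Cl[C:1]1=[C:10](Oc2ccccc2)[O:3][C:6](=[O:4])[C:2]1=[O:5]`

How high is the barrier of the step below, and what kind of quantity does that number name?

Chlorine sits on C1 and a phenoxy group on C10, the two carbons of the ring double bond. C2 and C6 each carry a carbonyl oxygen, O5 and O4, and the ring oxygen O3 joins C6 to C10. The reactant is a five-membered ring. The step as drawn is `Cl[C:1]1=[C:10](Oc2ccccc2)[O:3][C:6](=[O:4])[C:2]1=[O:5]>>[O+:4]#[C-:6].Cl[C:1]([C:10](Oc1ccccc1)=[O:3])=[C:2]=[O:5]`. Two bonds break, O3-C6 and C6-C2, and C6 leaves with O4. O3-C10 rises to a double bond, C1-C10 drops to a single bond and C2-C1 rises to a double bond. The phenoxy group stays on C10, now an ester carbon, and O5 stays on C2, now the central carbon of a ketene. As drawn, from left to right, this step is a loss of carbon monoxide from a furan-2,3-dione to an alpha-oxoketene.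

The forecaster judged C6-C2 a weak bond between two carbonyl carbons. It expected the lone pairs of the phenoxy oxygen to stabilise positive character at C10 during the cleavage. The forecaster reasoned that the ring must open toward a nearly linear ketene while the triple bond of carbon monoxide is only partly formed. The forecaster concluded that a barrier would remain. For the whole step, the forecaster reasoned that the products gain the triple bond and the conjugation of the alpha-oxoketene. It argued that they give up two sigma bonds and the stabilisation of the cyclic ester. Electronic energy alone should therefore make the step uphill.

Now to the calculation. What follows is electronic energy at ωB97M-V/def2-TZVP on geometries from B3LYP-D3(BJ)/def2-SVP in the gas phase wherever nothing else is named, with each barrier counted from the reactant at its lowest located minimum. For this step the calculation finds a barrier in electronic energy above the reactant at its lowest located minimum at ωB97M-V/def2-TZVP//B3LYP-D3(BJ)/def2-SVP in the gas phase that comes to 20.3 kcal/mol. The blind forecast of 33.0 kcal/mol for the barrier in electronic energy above the reactant at its lowest located minimum at ωB97M-V/def2-TZVP//B3LYP-D3(BJ)/def2-SVP in the gas phase came out 12.7 kcal/mol too high.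

Electronic energy is the first kind of energy, and the others go on from it. Zero-point energy is the vibrational energy that a molecule keeps even in its lowest vibrational state. The first correction yields a barrier in electronic energy with zero-point energy above the reactant at its lowest located minimum at ωB97M-V/def2-TZVP//B3LYP-D3(BJ)/def2-SVP in the gas phase that comes to 17.7 kcal/mol. Next comes a barrier in enthalpy above the reactant at its lowest located minimum at ωB97M-V/def2-TZVP//B3LYP-D3(BJ)/def2-SVP in the gas phase that comes to 18.4 kcal/mol. The step then shows a barrier in free energy (harmonic, 1 atm) above the reactant at its lowest located minimum at ωB97M-V/def2-TZVP//B3LYP-D3(BJ)/def2-SVP in the gas phase that comes to 16.7 kcal/mol. The treatment of the low modes brings a barrier in free energy (low modes after Grimme, 1 atm) above the reactant at its lowest located minimum at ωB97M-V/def2-TZVP//B3LYP-D3(BJ)/def2-SVP in the gas phase that comes to 16.9 kcal/mol. For the standard state the step has a barrier in free energy (harmonic, 1 M) above the reactant at its lowest located minimum at ωB97M-V/def2-TZVP//B3LYP-D3(BJ)/def2-SVP in the gas phase that comes to 16.7 kcal/mol and a barrier in free energy (low modes after Grimme, 1 M) above the reactant at its lowest located minimum at ωB97M-V/def2-TZVP//B3LYP-D3(BJ)/def2-SVP in the gas phase that comes to 16.9 kcal/mol.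

The count can start elsewhere too. From the end of the path itself, the step has a barrier in electronic energy above the minimum at the reactant end of the path at ωB97M-V/def2-TZVP//B3LYP-D3(BJ)/def2-SVP in the gas phase that comes to 20.1 kcal/mol.

Where the step leads comes last. The step has a reaction energy in electronic energy between the minima at the two ends of the path at ωB97M-V/def2-TZVP//B3LYP-D3(BJ)/def2-SVP in the gas phase that comes to 5.1 kcal/mol. The path also shows a reaction energy in electronic energy between the minima at the two ends of the path at B3LYP-D3(BJ)/def2-SVP in the gas phase that comes to 10.6 kcal/mol. The step further shows a reaction energy in electronic energy between the separate, relaxed molecules of the two sides at ωB97M-V/def2-TZVP//B3LYP-D3(BJ)/def2-SVP in the gas phase that comes to 6.8 kcal/mol. The blind forecast of 6.0 kcal/mol for the reaction energy in electronic energy between the separate, relaxed molecules of the two sides at ωB97M-V/def2-TZVP//B3LYP-D3(BJ)/def2-SVP in the gas phase came out 0.8 kcal/mol too low, which counts as a hit.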